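What actually sits on the reacting atoms, as drawn? The reaction is `[H]/N=[C:8](/C)[NH:5][CH2:2][O:1]C>>[NH:5]=[CH2:2].[H]/N=[C:8](/C)[O:1]C`. C8 carries a methyl group and a doubly bonded nitrogen with its hydrogen, and it is singly bonded to N5. N5 carries one hydrogen and links C8 to the methylene carbon C2. C2 carries two hydrogens and the oxygen O1, and O1 carries a methyl group. C8 and O1 stand at the two ends of the chain C8, N5, C2, O1.

Which bonds have to change? C8-O1 forms, while N5-C8 breaks and C2-O1 breaks. C2-N5 rises to a double bond. The reacting atoms O1, C2, N5 and C8 form a ring of four atoms at the transition state. The two fragments that leave are `C=N` and `[H]/N=C(/C)OC`.

The drawing leaves the rest open. How high is the path, where on it does the transition state lie, and do the bonds move together or one after the other? Here is what a forecaster made of the structures alone.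

The forecaster reasoned that four-center rearrangements of this kind are orbitally awkward, so the barrier should be high. The forecaster argued that the lone pair on N5 could push into C2 as O1 departs, so C2-O1 should loosen first. The forecaster reasoned that C8 would be electrophilic because of its imine nitrogen. O1 could then bond to C8 while N5-C8 was still largely intact. The forecaster mistakenly argued that breaking N5-C8 early would leave C8 as a poorly stabilized cation, when in fact that cation would be a nitrilium ion, stabilized by the lone pair of the imine nitrogen. It reasoned that N5-C8 would rupture only once the new carbon-oxygen bond was substantially made. The forecaster concluded that the path would run in two stages through its one saddle point. The forecaster expected the transition state to be central because the heaviest bond changes should come in the middle of the path.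

A sceptic asks first what is being counted. Energies are given in electronic energy at B3LYP-D3(BJ)/def2-SVP in the gas phase, unless something else is named, and a barrier is counted from the minimum at the reactant end of the path. The charges are IAO charges and the bond orders are of Wiberg's kind, in the IAO basis.

What is there to look at in the molecule on the way up? The lengths and bond orders of C8-O1, N5-C8 and C2-O1 are what a sceptic asks for. In the calculation, 26% into the stretch of the path in which the bonds change, the electronic energy at B3LYP-D3(BJ)/def2-SVP in the gas phase stands at 49.4 kcal/mol above the minimum at the reactant end of the path; C8-O1 is 1.96 Å long (bond order 0.19), N5-C8 is 1.62 Å long (0.83), C2-O1 is 1.61 Å long (0.80).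

Where, then, is the transition state? The transition state lies at 51% of the stretch of the path in which the bonds change. The blind forecast that the transition state would be central holds: judged by how far the bond changes have come, the transition state is central.

How high is that point? At the saddle point the calculation has a barrier of 72.0 kcal/mol in electronic energy above the minimum at the reactant end of the path at B3LYP-D3(BJ)/def2-SVP in the gas phase. Beside it stands a barrier of 74.0 kcal/mol in electronic energy above the minimum at the reactant end of the path at ωB97M-V/def2-TZVP//B3LYP-D3(BJ)/def2-SVP in the gas phase. The height deserves a check: the blind forecast of 42.0 kcal/mol for the barrier in electronic energy above the minimum at the reactant end of the path at B3LYP-D3(BJ)/def2-SVP in the gas phase came out 30.0 kcal/mol too low.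

Do the two breaking bonds move one after the other? N5-C8 reaches half of its change at 45% of the stretch of the path in which the bonds change, and C2-O1 reaches half of its change at 48% of that stretch. The bond that forms needs the same test, and C8-O1 reaches half of its change at 52% of that stretch. By this measure, the guess that N5-C8 would rupture only once C8-O1 was substantially made does not hold. As to the sequence, the blind forecast that C2-O1 would change before N5-C8 along the path does not hold: along the path N5-C8 and C2-O1 change together. The shape of the path remains to be settled: the forecast that the path would run in two stages does not hold: along the path the bonds change in one stage.

What is left to ask about the far side of the saddle point? The same three bonds are the ones to look at once more. The optimised path offers this point: 97% into the stretch of the path in which the bonds change, the electronic energy at B3LYP-D3(BJ)/def2-SVP in the gas phase stands at 37.7 kcal/mol above the minimum at the reactant end of the path; C8-O1 is 1.40 Å long (bond order 0.95), N5-C8 is 2.38 Å long (0.04), C2-O1 is 2.29 Å long (0.05). At 97% of that stretch the path is not yet at its end: the energy there lies 18.7 kcal/mol above the minimum at the product end of the path. The calculation has a reaction energy in electronic energy between the minima at the two ends of the path at B3LYP-D3(BJ)/def2-SVP in the gas phase that comes to 19.0 kcal/mol.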